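On the ring of the reactant, a methyl group and a furyl group sit on the two carbons next to one methylene carbon: `C[C:11]1=[CH:5][CH2:7][CH:8]=[C:10](c2ccco2)[CH2:6]1>>C[c:11]1[cH:5][cH:7][cH:8][c:10](-c2ccco2)[cH:6]1.[H][H]`. As drawn, from left to right, this step is a loss of dihydrogen from a cyclohexa-1,4-diene to an arene. C6 is that methylene carbon: its neighbour C11 bears the methyl group, and its neighbour C10 bears the furyl group, joined through the furan carbon next to the oxygen. The other methylene carbon, C7, has C5 and C8 as neighbours, and each of these carries one hydrogen and no substituent. Two ring carbons separate C7 from C6 on either side of the six-membered ring. One hydrogen from each methylene carbon takes part: H7 on C7 and H6 on C6. The bonds H7-C7 and C6-H6 break, and the new bond H7-H6 forms. C7-C5, C7-C8, C11-C6 and C6-C10, drawn single in the reactant, gain double-bond character in the arene. C5-C11 and C10-C8, drawn double in the reactant, become ring bonds of the arene. In `C[c:11]1[cH:5][cH:7][cH:8][c:10](-c2ccco2)[cH:6]1`, C7 and C6 each bear one hydrogen. Every barrier here is an electronic energy at B3LYP-D3(BJ)/def2-SVP; the structures are the gas-phase ones throughout, and a solvent model is laid on them in single-point calculations; a barrier is counted from the reactant at its lowest located minimum. For this step the calculation gives a barrier of 48.1 kcal/mol in the gas phase and of 47.9 kcal/mol in a conductor-like polarizable continuum model of toluene, a shift of -0.2 kcal/mol with the change of medium. Across the 117 steps counted in this class, this change of medium moves the barrier by -0.2 kcal/mol in the median; -0.3 kcal/mol to -0.1 kcal/mol covers eight of ten steps; this step belongs to those counted and lies within that span. As for a further step of this class, the barrier in the conductor-like model of toluene is estimated as the one in the gas phase less 0.2 kcal/mol; the margin on that is 0.1 kcal/mol (so far does the span reach from its median); that margin is on the change of medium alone. For the step at hand, 48.1 kcal/mol less 0.2 kcal/mol gives 47.9 kcal/mol, the very value computed in the conductor-like model of toluene, to the tenth; had nothing been taken off, 0.2 kcal/mol would lie between the two.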